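A: Read the left side of `CN1[CH2:7][CH:5]=[C:4](C2CCC2)[CH2:3]1>>Cn1[cH:7][cH:5][c:4](C2CCC2)[cH:3]1.[H][H]`: a methyl group sits on the nitrogen, C7 and C3 flank that nitrogen, C7 carries H7, C3 carries H3, and the cyclobutyl group sits on C4, next to C3.

B: Which bonds change?

A: H7-C7 and C3-H3 break, and H7-H3 forms. C7-C5 and C4-C3 rise to double bonds, while C5-C4 drops to a single bond.

As drawn, from left to right, this step is a loss of dihydrogen from a five-membered ring (a 1,4-elimination across the ring).

B: What would one have expected from the structures alone?

A: The forecaster reasoned that the ring would have to flatten while the two hydrogens approached each other. It expected the two carbon-hydrogen bonds to be far along in breaking at the saddle point, with the link between the hydrogens still poorly formed. The forecaster thought that this cost would set the barrier. For the balance of the step, it weighed the gain from the finished ring against two broken carbon-hydrogen bonds repaid by one new bond. It expected the step to end slightly downhill.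

B: Then how high is the barrier?

A: Energies are given in electronic energy at ωB97M-V/def2-TZVP//B3LYP-D3(BJ)/def2-SVP in the gas phase, unless something else is named, and a barrier is counted from the reactant at its lowest located minimum. For the bare saddle point, the calculation arrives at a barrier in electronic energy above the reactant at its lowest located minimum at ωB97M-V/def2-TZVP//B3LYP-D3(BJ)/def2-SVP in the gas phase that comes to 48.7 kcal/mol. Concerning the height of that saddle point, the blind forecast of 46.0 kcal/mol for the barrier in electronic energy above the reactant at its lowest located minimum at ωB97M-V/def2-TZVP//B3LYP-D3(BJ)/def2-SVP in the gas phase came out 2.7 kcal/mol too low.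

B: What do the vibrations do to that number?

A: With zero-point energy included, the step has a barrier in electronic energy with zero-point energy above the reactant at its lowest located minimum at ωB97M-V/def2-TZVP//B3LYP-D3(BJ)/def2-SVP in the gas phase that comes to 44.2 kcal/mol. Enthalpy gives a barrier in enthalpy above the reactant at its lowest located minimum at ωB97M-V/def2-TZVP//B3LYP-D3(BJ)/def2-SVP in the gas phase that comes to 43.8 kcal/mol. The harmonic free energy gives a barrier in free energy (harmonic, 1 atm) above the reactant at its lowest located minimum at ωB97M-V/def2-TZVP//B3LYP-D3(BJ)/def2-SVP in the gas phase that comes to 44.5 kcal/mol.

B: And the soft vibrations?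

A: In the treatment of low modes after Grimme, each vibration's entropy lies between that of a harmonic oscillator and that of a free rotor, the softer vibration lying closer to the rotor, while zero-point energy and enthalpy stay harmonic. That treatment gives a barrier in free energy (low modes after Grimme, 1 atm) above the reactant at its lowest located minimum at ωB97M-V/def2-TZVP//B3LYP-D3(BJ)/def2-SVP in the gas phase that comes to 44.6 kcal/mol.

B: What about the standard state?

A: Moved to the molar standard state, the harmonic treatment gives a barrier in free energy (harmonic, 1 M) above the reactant at its lowest located minimum at ωB97M-V/def2-TZVP//B3LYP-D3(BJ)/def2-SVP in the gas phase that comes to 44.5 kcal/mol. The low-mode treatment there gives a barrier in free energy (low modes after Grimme, 1 M) above the reactant at its lowest located minimum at ωB97M-V/def2-TZVP//B3LYP-D3(BJ)/def2-SVP in the gas phase that comes to 44.6 kcal/mol.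

B: Is there another place to start the count?

A: The minimum at the reactant end of the path is a starting point of its own, and from it the calculation has a barrier in electronic energy above the minimum at the reactant end of the path at ωB97M-V/def2-TZVP//B3LYP-D3(BJ)/def2-SVP in the gas phase that comes to 48.6 kcal/mol.

B: And the far side of the saddle point?

A: For the two sides of the step, the calculation has a reaction energy in electronic energy between the separate, relaxed molecules of the two sides at ωB97M-V/def2-TZVP//B3LYP-D3(BJ)/def2-SVP in the gas phase that comes to 7.4 kcal/mol. As for the balance of the step, the blind forecast of -3.0 kcal/mol for the reaction energy in electronic energy between the separate, relaxed molecules of the two sides at ωB97M-V/def2-TZVP//B3LYP-D3(BJ)/def2-SVP in the gas phase came out 10.4 kcal/mol too low.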